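Study note on one step. What the forecaster could see: the structures, the bonds that change, the level and the medium. What it could not see: any number of the calculation. The step as drawn is `CC[C:2](=[CH2:8])[CH2:4][O:9][C:1](SC)=[S:5]>>CC[C:2]([CH2:8][S:5][C:1](SC)=[O:9])=[CH2:4]`.

The step drawn here, read from left to right, is a concerted [3,3] rearrangement of an O-allylic thiono compound to the S-allylic thiolo compound.

Reading the labels on the left side: C1 carries the methylthio group, is double-bonded to S5 and single-bonded to O9. O9 links to C4, C4 links to C2, and C2 is double-bonded to C8. C2 also bears the ethyl group. On the right side, S5 is bonded to C8, C1 is double-bonded to O9, and C2 is double-bonded to C4. S5-C8 forms and O9-C4 breaks in the same step. C1-O9 rises to a double bond, and so does C4-C2. S5-C1 drops to a single bond, and C2-C8 drops to a single bond too. Walk round S5, C1, O9, C4, C2 and C8, and the new bond S5-C8 closes a path of six atoms. The carbon bonded to oxygen on the left, C4, and the carbon bonded to sulfur on the right, C8, are the two ends of the three-carbon unit around C2. The ethyl group stays on C2 and the methylthio group stays on C1. No formal charge is drawn on either side.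

Now the forecast. The forecaster reasoned that nothing ionic had to happen. It reasoned that the step would be driven largely by trading a carbon-sulfur double bond for a stronger carbon-oxygen double bond. That gain should make the step clearly exothermic, and it should push the transition state toward the reactant side. The forecaster expected an early transition state. The breaking carbon-oxygen bond should be stretched only modestly, and the forming sulfur-carbon bond should still be long. The forecaster reasoned that the large sulfur atom would form its bond to carbon over a long distance. The forecaster reasoned that the methylthio group on C1 would stabilise the partial carbonyl character at the transition state and hold the barrier down. It expected the boat arrangement to lie above the chair and to add to the barrier.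

On to energies. Barriers are counted from the reactant at its lowest located minimum; unless something else is named they are given in free energy (low modes after Grimme, 1 M), in the gas phase, at ωB97M-V/def2-TZVP//B3LYP-D3(BJ)/def2-SVP. Across the whole step the calculation has a -15.7 kcal/mol reaction energy in free energy (low modes after Grimme, 1 M) between the separate, relaxed molecules of the two sides at ωB97M-V/def2-TZVP//B3LYP-D3(BJ)/def2-SVP in the gas phase. Continuum media come in next, for two cases. Going from the gas phase to the SMD (solvation model based on density) continuum model of acetonitrile at B3LYP-D3(BJ)/def2-SVP, in electronic energy, lowers the barrier, counted from the reactant at its lowest located minimum, by 1.9 kcal/mol. Going from the gas phase to a conductor-like polarizable continuum model of toluene at B3LYP-D3(BJ)/def2-SVP, in electronic energy, moves the barrier, counted from the reactant at its lowest located minimum, by 1.0 kcal/mol, which counts as about the same.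

How high is the climb in the gas phase? Keeping the structures of the saddle point and of the minima on both sides as B3LYP-D3(BJ)/def2-SVP gave them, the barrier in free energy (low modes after Grimme, 1 M) above the reactant at its lowest located minimum in the gas phase is 25.0 kcal/mol at B3LYP-D3(BJ)/def2-SVP, 23.9 kcal/mol at B3LYP-D3(BJ)/6-31G(d), 31.6 kcal/mol at ωB97X-D/def2-SVP, 30.3 kcal/mol at ωB97X-D/def2-TZVP and 30.5 kcal/mol at ωB97M-V/def2-TZVP. The blind forecast of 30.0 kcal/mol for the barrier in free energy (low modes after Grimme, 1 M) above the reactant at its lowest located minimum at ωB97M-V/def2-TZVP//B3LYP-D3(BJ)/def2-SVP in the gas phase was 0.5 kcal/mol too low, which counts as a hit.

Geometry next. At the transition state the reacting atoms form a ring of six atoms, and they lie roughly as in the boat form of cyclohexane. The breaking bond starts the path with an O9-C4 distance of 1.44 Å at the reactant end of the path, and the saddle point has an O9-C4 distance of 1.93 Å at the transition state. The forecast of 2.05 Å for O9-C4 was 0.12 Å too long, which counts as a hit. The forming bond ends up with an S5-C8 distance of 1.84 Å at the product end of the path, and the saddle point has an S5-C8 distance of 2.60 Å at the transition state. The forecast of 2.55 Å for S5-C8 was 0.05 Å too short, which counts as a hit.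

How far has each bond come at that point? Bond orders are Wiberg bond orders in the IAO basis and charges are IAO charges, at B3LYP-D3(BJ)/def2-SVP. The saddle point carries a bond order of 0.28 for S5-C8 at the transition state and a bond order of 0.40 for O9-C4. The ring's other bonds have a bond order of 1.45 for C1-O9 and a bond order of 1.33 for C4-C2. Alongside them stand a bond order of 1.38 for S5-C1 and a bond order of 1.53 for C2-C8. S5-C8 stands at 29% of its change in bond order, and O9-C4 stands at 56% of its change in bond order. On average the two forming and breaking bonds stand at 42% of their change in bond order, and the structure has a synchronicity of 0.69 at the transition state. At the transition state, O9-C4 is further along than S5-C8, and along the path S5-C8 lags behind O9-C4. The motion across the saddle is a mode with a single imaginary frequency of 380i cm-1. Of the stretching of the two forming and breaking bonds in the imaginary mode, O9-C4 makes up 72%. The path runs in one stage. The blind forecast that the transition state would be early does not hold: the transition state is central.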